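Pens down and look at the board. `C[C@H]1[CH2:11][CH:6]=[CH:13][C@H:7]1O>>C[C@H]1[CH:11]=[CH:6][CH:13]=[C:7]1O.[H][H]` is the first reaction of the pair, and you begin with its six named atoms. C11 is a ring methylene carbon, and H11 is one of the two hydrogens on it. C6 and C13 are the two carbons of the ring's double bond, each with one hydrogen of its own. C7 is the alcohol carbon: it carries the hydroxyl group and the hydrogen H7. One ring atom bears no label. It is the stereocentre with the methyl group, and it is bonded to both C11 and C7. The molecule is a five-membered ring of carbon atoms, a cyclopentenol with a methyl group on the carbon next to the alcohol carbon. The labelled carbons run in a chain, C11, C6, C13, C7, from one neighbour of the methyl-bearing carbon to the other.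

What changes in this ring? C11-H11 breaks and C7-H7 breaks, and H11-H7 forms. C11-C6 rises to a double bond, C6-C13 drops to a single bond, and C13-C7 rises to a double bond. Your count is two bonds that break and one that forms. The two hydrogens leave as `[H][H]`. What remains is `C[C@H]1[CH:11]=[CH:6][CH:13]=[C:7]1O`: the carbon ring is still closed, it now holds two double bonds with one single bond between them, and the hydroxyl group stands on a doubly bonded carbon. The carbon with the methyl group keeps its four neighbours and stays a stereocentre.

`C[N:10]1[C:1](=O)[CH:9](C)[C:2]1=O>>C[CH:9]=[C:1]=O.C[N:10]=[C:2]=O` is the second reaction, and its four named atoms are all ring atoms. N10 is the ring nitrogen, and it carries a methyl group. C1 and C2 are the two carbonyl carbons, each bonded to N10 on one side and to C9 on the other, each with an oxygen doubly bonded to it outside the ring. C9 is the remaining ring carbon, and it carries a methyl group and one hydrogen. The molecule is a four-membered ring, a cyclic imide closed through a single carbon. N10-C1 breaks and C9-C2 breaks, two ring bonds that share no atom. C9-C1 rises to a double bond and N10-C2 rises to a double bond. Two bonds break here and no bond forms. The ring falls into `C[CH:9]=[C:1]=O`, a ketene with the methyl group on C9, and `C[N:10]=[C:2]=O`, methyl isocyanate. In each fragment a former carbonyl carbon now holds two double bonds, one to its oxygen and one to its old ring neighbour.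

Where are the two alike? Each starts from a single ring compound with a methyl group on a ring carbon, each has two bonds that break, and each ends as two molecules. In much else they differ. One ring is made of carbon alone and stays closed; the other contains nitrogen and is cut into two pieces. One molecule bears a hydroxyl group, the other two carbonyl groups. In the ring alcohol two hydrogens change partners and a new bond joins them; in the imide every hydrogen stays on the atom that held it at the start.

Sorted by the atoms at the ends of the changing bonds, one or more of the bonds that form or break in the first reaction end at a hydrogen atom, in the second reaction none does; both start from one molecule and end as more than one.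

The level is ωB97M-V/def2-TZVP on geometries from B3LYP-D3(BJ)/def2-SVP in the gas phase throughout; each barrier is counted from the minimum at the reactant end of the path. Temperature 298.15 K; zero-point and thermal terms from a frequency calculation at B3LYP-D3(BJ)/def2-SVP. The barrier of the first reaction, kind by kind, in kcal/mol: 60.8 (electronic energy), 56.0 (with zero-point energy), 55.6 (enthalpy), 56.6 (free energy, harmonic, 1 atm), 56.5 (free energy, low modes after Grimme, 1 M). The barrier of the second reaction, kind by kind, in kcal/mol: 55.9 (electronic energy), 53.1 (with zero-point energy), 53.5 (enthalpy), 53.0 (free energy, harmonic, 1 atm), 52.7 (free energy, low modes after Grimme, 1 M). From 1 atm to 1 M neither free-energy barrier moves: in each reaction one species becomes one saddle point. What is left of the last step once the standard state is set aside, -0.1 in the first reaction and -0.3 kcal/mol in the second, is the low modes' treatment after Grimme.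

With the ring alcohol and the four-membered imide side by side in the calculation, in electronic energy the first reaction's barrier is the higher by 4.9 kcal/mol, in free energy (low modes after Grimme, 1 M) by 3.8 kcal/mol: the gap has shrunk by 1.1 kcal/mol. Now bring in the hydrogens that leave: zero-point energy shifts the first reaction's barrier by -4.8 and the second reaction's by -2.8 kcal/mol; 2.0 kcal/mol lies between the two steps, and the lower one is the first reaction's. Count the bonds to hydrogen off the drawings, ten in the ring alcohol and seven in the imide: above 2,500 cm-1 the first reaction has ten modes in the reactant and eight at the saddle point, the second seven and seven; in both the first count equals the number of bonds to hydrogen atoms. C11-H11 and C7-H7 break on the way to the hydrogen molecule, and of the two zero-point steps the modes above 2,500 cm-1 give -8.3 in the first reaction and 0.0 kcal/mol in the second, 8.3 kcal/mol apart, the lower in the first reaction; all other modes together give +3.5 in the first and -2.8 kcal/mol in the second. Placed among other pairs, the zero-point step is the lower where a hydrogen is among the atoms whose bonds form or break, as in 78 of 100 pairs of this kind. The modes above 2,500 cm-1 are the stretches of the bonds to hydrogen; in the first reaction the two bonds to hydrogen that break have no such stretch at the saddle point, and these stretches' zero-point energy comes off the barrier. Next, put the ring alcohol beside other molecules that give off hydrogen: the first reaction's zero-point step, -4.8 kcal/mol, lies above the last tenth of the 184 reactions from one molecule, where two hydrogens leave carbon as a hydrogen molecule: median -6.3, first and last tenth -7.2 and -5.0 kcal/mol. For the imide that splits into ketene and isocyanate, -2.8 kcal/mol is the second reaction's zero-point step; the 2,894 reactions from one molecule with no hydrogen among the atoms whose bonds form or break, whose changing bonds close a ring of four, have a median of -1.9, with the first tenth at -3.3 and the last at -0.8 kcal/mol: it lies between the two tenths.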